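The question: how high is the barrier of the step `[C@@H]1(NC(=O)[C@H](N(C1=O)[C@@H](C(=O)N(C)C)c1cnc(OC[CH:5]=[CH2:1])[c:6]c1)CC(C)C)C1Cc2c(cccc2)C1>>[c:6]12c(OC[CH:5][CH2:1]2)ncc(c1)[C@@H](N1C([C@@H](C2Cc3c(cccc3)C2)NC([C@H]1CC(C)C)=O)=O)C(=O)N(C)C`, and how long is the new C1-C6 bond at its transition state?

On the pyridine ring, the radical carbon C6 bears no hydrogen and sits next to the ring carbon that carries the allyloxy group. The oxygen of that group is joined through a methylene group to C5, and C5 is doubly bonded to the terminal methylene carbon C1. One bond forms, C1-C6, and C1-C5 becomes a single bond. In the product, C5 carries the unpaired electron.

The change drawn is a closure of a six-membered ring by an aryl radical on an allyl group.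

The forecaster reasoned that the aryl radical would be very reactive, with its singly occupied orbital in the ring plane and no delocalization to lose. It expected a strongly exothermic step, since a strong aryl-carbon sigma bond should replace an alkene pi bond. The forecaster concluded that the transition state should be early. The tether would have to bend to reach C1, which should add some cost. The forecaster argued that freezing the rotations of the tether would add a further free-energy cost. An early transition state should leave C1-C6 long, but the forecaster thought the tether would compress it slightly.

In the reactant, the alkene has C1-C5 at 1.32 Å at the reactant end of the path. The optimised transition state has a C1-C6 separation of 2.31 Å in the transition structure and a C1-C5 distance of 1.35 Å at the saddle. On the forming bond C1-C6, the forecast of 2.32 Å for C1-C6 is 0.01 Å longer than the calculated value. The product has C1-C6 at 1.51 Å at the end of the path and a C1-C5 distance of 1.48 Å at the product end of the path.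

The source of both geometries and energies is a neural network potential named OrbMol v2. Barriers count from the minimum at the start of the path, in gas-phase free energy (298 K and 1 atm, low modes treated after Grimme).

The ring closure carries a 6.6 kcal/mol barrier. The blind guess of 8.0 kcal/mol for the barrier lies 1.4 kcal/mol over the calculated value. For the step as drawn, the calculation shows a reaction energy of -36.8 kcal/mol, between the minima at either end. The path began from a single initial conformer. The potential approximates ωB97M-V with def2-TZVPD.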